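On seeing `C[CH:2](C)[CH:5](N)[OH:6]` next to `[CH2:7]=[N:9]C`, the forecaster thought of a group handed over inside a ring of six reacting atoms. The drawn structures show what has to change. O6-H6 breaks and H6-N9 forms, which puts the hydroxyl hydrogen on the imine nitrogen. C5-C2 breaks and C2-C7 forms, which puts the isopropyl carbon on the methylene carbon of the imine. C5-O6 rises to a double bond and C7-N9 drops to a single bond. The products are `NC=O` and `CNCC(C)C`.

The forecaster reasoned that shifting a saturated carbon should cost more than shifting a hydrogen. It thought that the two methyl groups on the migrating carbon could help somewhat, but it expected the geometric demands on a carbon bridging two centres to be severe. The forecaster argued that the amino group on the carbinol carbon would ease the loss of the carbon-carbon bond, and it expected a well stabilised amide as product. Weighing these, the forecaster expected a high barrier of the kind it thought typical for alkyl shifts. For the saddle point it expected both partial carbon-carbon bonds to be long, with the breaking one somewhat shorter than the forming one. The forecaster reasoned that the pull toward the amide would tip things toward the reactant side, yet it thought that the hydrogen transfer and the rest would be advanced alike. The forecaster concluded that the transition state would be central.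

The energies are electronic energies at B3LYP-D3/TZVP in the gas phase, each side as the set optimised it, each molecule on its own: the energies and the saddle point come from the RGD1 data set, which assigned the saddle point to this reaction with a trained classifier and reports no path followed from it at a DFT level. Ours are the bond orders (Wiberg, IAO basis) and the IAO charges, at B3LYP-D3(BJ)/def2-SVP on the set's geometries.

The carbon skeleton is what a bench chemist looks at before anything else. For the new carbon-carbon bond the optimised saddle point has C2-C7 at 2.63 Å at the transition state. The forecast of 2.25 Å for C2-C7 came out 0.38 Å too short. The bond to the carbinol carbon comes next, and the same structure shows C5-C2 at 2.25 Å. On that distance, the forecast of 2.05 Å for C5-C2 came out 0.20 Å too short. The hydrogen sits between oxygen and nitrogen, with H6-N9 at 1.07 Å and O6-H6 at 1.55 Å.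

Bond orders tell how much of each change is present in this one picture. For the two carbon-carbon bonds, C2-C7 stands at 24% of its change in bond order, and C5-C2 stands at 55% of its change in bond order. For the two bonds to hydrogen, H6-N9 stands at 76% of its change in bond order, and O6-H6 stands at 79% of its change in bond order. At the transition state, H6-N9 is further along than C2-C7. The hydrogen transfer runs ahead of the carbon shift, against the forecaster's guess that they would be advanced alike. On average the four forming and breaking bonds stand at 59% of their change in bond order at the transition state. As to where the saddle point stands between the two sides, the blind forecast that the transition state would be central holds: the transition state is central.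

Now the energies. The calculation finds a -21.7 kcal/mol reaction energy. The way back has a 77.2 kcal/mol reverse barrier above the separate products. In the forward direction the reaction faces a barrier above the separate reactants that comes to 55.5 kcal/mol. Regarding this height, the blind forecast of 40.0 kcal/mol for the barrier came out 15.5 kcal/mol too low. A second calculation, at the more reliable ωB97M-V/def2-TZVP//B3LYP-D3(BJ)/def2-SVP and with each molecule at its lowest located minimum, gives this step a forward barrier of 64.7 kcal/mol.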